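`CC(C)/[CH:3]=[S+:6]/[O-:2].C[C:7](C(F)(F)F)=[CH2:5]`

I start with the drawing. The partner `CC(C)/[CH:3]=[S+:6]/[O-:2]` has C3 double-bonded to S6, and S6 carries O2. C3 also bears an isopropyl group. S6 has a formal plus charge and O2 a formal minus. On the alkene side, C5 is a bare methylene end. C7 bears a methyl group and the group that varies. That group is trifluoromethyl in `[CH2:5]=[C:7](C)C(F)(F)F` and cyclopropyl in `[CH2:5]=[C:7](C)C1CC1`. Two bonds must form: C3-C7 and O2-C5. The transition state is endo in both members, with a ring of five reacting atoms. So the one change sits directly on C7, an atom that gains a bond. I commit to that and turn to what the change should do.

The forecaster reasoned that the oxygen end would carry the attack on C5. It argued that the trifluoromethyl group would stabilise negative character gathering at C7. The forecaster thought this polar match would do more for the barrier than any donor effect of the cyclopropyl group. It concluded that the trifluoromethyl member would have the lower barrier, and it also guessed a size for the gap.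

The level is ωB97M-V/def2-TZVP//B3LYP-D3(BJ)/def2-SVP in the gas phase and the energies are given in electronic energy, unless something else is named; a barrier is counted from the separated molecules. Now the two barriers. The blind forecast that the trifluoromethyl member would have the lower barrier holds: the barrier in electronic energy above the separated molecules at ωB97M-V/def2-TZVP//B3LYP-D3(BJ)/def2-SVP in the gas phase for the trifluoromethyl member, 20.8 kcal/mol, is lower than that for the cyclopropyl member, 23.5 kcal/mol. The blind forecast of 2.0 kcal/mol for the gap by which the trifluoromethyl member would lie below the other, both barriers taken in electronic energy above the separated molecules at ωB97M-V/def2-TZVP//B3LYP-D3(BJ)/def2-SVP in the gas phase, came out 0.7 kcal/mol too small, which counts as a hit. Going from the cyclopropyl group to the trifluoromethyl group on C7, the barrier in electronic energy above the separated molecules at ωB97M-V/def2-TZVP//B3LYP-D3(BJ)/def2-SVP in the gas phase of the trifluoromethyl member lies 2.7 kcal/mol below that of the cyclopropyl member.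

Next I look at each transition state. The varied group stands on C7. The bond I ask about now is C3-C7. C3-C7 at the transition state of the trifluoromethyl member, 2.34 Å, is longer than that bond at the transition state of the cyclopropyl member, 2.26 Å. I move to the methylene end and take O2-C5. O2-C5 at the transition state of the cyclopropyl member, 2.07 Å, is longer than that bond at the transition state of the trifluoromethyl member, 2.00 Å.

How far have the two bonds come? The bond orders are of Wiberg's kind, in the IAO basis, at B3LYP-D3(BJ)/def2-SVP. The mean share of their change in bond order that the two forming bonds have made at the transition state of the cyclopropyl member, 38%, and that at the transition state of the trifluoromethyl member, 38%, are about the same. I take the cyclopropyl member on its own. O2-C5 and C3-C7 are about equally far along at the transition state of the cyclopropyl member. How evenly do the bonds change in each member? The synchronicity at the transition state of the cyclopropyl member, 1.00, is larger than that at the transition state of the trifluoromethyl member, 0.91. Where on the path do these saddle points sit? The transition state is early in both members.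

I go on to where the step ends, the closed ring with S6, O2, C5, C7 and C3. The reaction energy in electronic energy between the separate, relaxed molecules of the two sides at ωB97M-V/def2-TZVP//B3LYP-D3(BJ)/def2-SVP in the gas phase for the cyclopropyl member, -32.1 kcal/mol, and that for the trifluoromethyl member, -32.3 kcal/mol, are about the same. I check one further pair of barriers. The barrier in electronic energy above the separated molecules at B3LYP-D3(BJ)/def2-SVP in the gas phase for the trifluoromethyl member, 8.5 kcal/mol, is lower than that for the cyclopropyl member, 11.8 kcal/mol.

Does the C3-C7 distance go along with the barrier here?

In this pair the lower barrier in electronic energy above the separated molecules at ωB97M-V/def2-TZVP//B3LYP-D3(BJ)/def2-SVP in the gas phase goes with the longer C3-C7 distance at the transition state. Endo and exo go by the alkene's methyl group here, and not by the group that is varied.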